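What happens, bond by bond, when pyridine meets this bromide?

Take it slowly, and let us begin with what the drawing itself tells you. `c1cc[n:1]cc1` is a six-membered ring with one nitrogen and no substituent. That nitrogen is N1, and its two ring neighbours carry only hydrogen. The partner is `C=CC[CH2:5][Br:4]`. Here C5 is a methylene end that carries Br4. Next to C5 stands a second methylene, and behind that comes the vinyl group. The reaction as drawn is `c1cc[n:1]cc1.C=CC[CH2:5][Br:4]>>C=CC[CH2:5][n+:1]1ccccc1.[Br-:4]`. Two bonds change: N1-C5 forms and C5-Br4 breaks. On the right, N1 carries a positive formal charge and Br4 stands alone as an anion.

The step drawn here, read from left to right, is a Menshutkin-type alkylation of an azine at nitrogen by an alkyl halide.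

Now, what would one expect from these structures alone? Before any calculation, the forecaster reasoned that the double bond stood too far from C5 to conjugate with the reacting centre. It thought the chain would behave like an ordinary unbranched alkyl chain, with no special activation. The forecaster judged pyridine a moderate nucleophile and derived a figure for the barrier from these features. The forecaster argued that bromide would be a good leaving group against that nucleophile, so C5-Br4 should change before N1-C5. It reasoned that charge forming from neutral partners would make the transition state product-like, so it should lie late. A single continuous stage was expected, with one transition state and no intermediate.

Now we walk the path from the reactant end. For the numbers, energies are given in electronic energy at B3LYP-D3(BJ)/ma-def2-SVP (with p functions on hydrogen) in a conductor-like polarizable continuum model of acetonitrile, unless something else is named, and a barrier is counted from the complex of the two partners; the geometries were optimised in that medium too. Along the way, by bond order is meant the Wiberg bond order in the IAO basis.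

Keep your eye on N1-C5 and C5-Br4: at 4% of the stretch of the path in which the bonds change the electronic energy at B3LYP-D3(BJ)/ma-def2-SVP (with p functions on hydrogen) in a conductor-like polarizable continuum model of acetonitrile is 7.2 kcal/mol above the complex of the two partners, with N1-C5 at 2.61 Å (bond order 0.05), C5-Br4 at 2.09 Å (0.87).

Where does the transition state lie? The transition state comes at 41% of the stretch of the path in which the bonds change. The blind forecast that the transition state would be late does not hold: judged by how far the bond changes have come at the transition state, 38% on average (under 40% early, over 60% late), the transition state is early; the per cent of the stretch says where it lies on the way, which is another measure.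

How high is that pass? The calculation offers a barrier in electronic energy above the complex of the two partners at ωB97M-V/def2-TZVP//B3LYP-D3(BJ)/ma-def2-SVP (with p functions on hydrogen) in a conductor-like polarizable continuum model of acetonitrile that comes to 18.8 kcal/mol. For the path itself there stands a barrier in electronic energy above the complex of the two partners at B3LYP-D3(BJ)/ma-def2-SVP (with p functions on hydrogen) in a conductor-like polarizable continuum model of acetonitrile that comes to 14.0 kcal/mol. The blind forecast of 22.0 kcal/mol for the barrier in electronic energy above the complex of the two partners at B3LYP-D3(BJ)/ma-def2-SVP (with p functions on hydrogen) in a conductor-like polarizable continuum model of acetonitrile was 8.0 kcal/mol too high.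

On the sequence of the two bonds, the blind forecast that C5-Br4 would change before N1-C5 along the path has the numbers leaning in its favour: the bond orders put C5-Br4 ahead, though its lead is not wide enough on every measure for a firm call. The forecast that the path would run in one stage holds: the path runs in one stage.

Go on along the path and read N1-C5 and C5-Br4 again: at 51% of the stretch of the path in which the bonds change the electronic energy at B3LYP-D3(BJ)/ma-def2-SVP (with p functions on hydrogen) in a conductor-like polarizable continuum model of acetonitrile is 12.9 kcal/mol above the complex of the two partners, with N1-C5 at 2.13 Å (bond order 0.39), C5-Br4 at 2.56 Å (0.38).

The point at 51% of that stretch is not the path's end: its energy stands 39.4 kcal/mol above the minimum at the product end of the path. The step as a whole has a reaction energy in electronic energy between the minima at the two ends of the path at B3LYP-D3(BJ)/ma-def2-SVP (with p functions on hydrogen) in a conductor-like polarizable continuum model of acetonitrile that comes to -26.5 kcal/mol.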